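The forecaster had the drawn structures, the list of bonds that change, the level and the medium, and none of the computed numbers. The reaction is `O[C:3](O)=[O:9].N=[C:7](N)[NH2:2]>>[H]/N=[C:7](/N)[O:9][C:3](O)(O)[NH2:2]`, and partner A is `[O:9]=[C:3](O)O`, which bears C3 and O9, and partner B is `N=[C:7](N)[NH2:2]`, which bears N2 and C7. As drawn, C3-N2 forms, O9-C7 forms and C7-N2 breaks. No hydrogen changes place, and N2 moves across as an intact amino group. The reacting atoms C3, O9, C7 and N2 make a ring of four atoms at the transition state.

From these structures the forecaster reasoned that nothing was at hand to relay a proton and open up the four-centre arrangement. It reasoned that both planar carbon centres would have to be bent out of shape at full cost. The forecaster judged the carbonyl oxygen to be a weak nucleophile, and it thought that turning the carbonyl carbon into a tetrahedral centre with three oxygens and a nitrogen would throw away the stabilisation of the carbonyl group. The barrier was expected to be high for these reasons. The forecaster also thought that the product side would lie above the complex in energy, so it expected a late transition state. The breaking bond from carbon to nitrogen should then be well stretched, and the new bond from oxygen to carbon should already be fairly short.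

Now to the optimised saddle point, starting with its geometry. It has a single imaginary frequency of 494i cm-1. The bond that has to go starts with C7-N2 at 1.42 Å at the reactant end of the path, and the calculation finds C7-N2 at 1.85 Å at the transition state. On this distance, the forecast of 1.95 Å for C7-N2 came out 0.10 Å too long, which counts as a hit. The new link from oxygen to the guanidine carbon comes next, and the saddle point shows O9-C7 at 1.94 Å, against O9-C7 at 1.39 Å at the product end of the path. The blind forecast of 1.80 Å for O9-C7 at the transition state came out 0.14 Å too short, which counts as a hit. The other new bond appears as C3-N2 at 1.50 Å.

How far has each bond come? A word on the bookkeeping: the charges are IAO charges and the bond orders are of Wiberg's kind, in the IAO basis, at B3LYP-D3(BJ)/def2-SVP. By that measure C3-N2 stands at 82% of its change in bond order at the transition state, and C7-N2 stands at 55% of its change in bond order. For the bond to oxygen, O9-C7 stands at 36% of its change in bond order. Over the whole set, on average the three forming and breaking bonds stand at 57% of their change in bond order. As to where the saddle point sits on the path, the blind forecast that the transition state would be late does not hold: the saddle point is central.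

That leaves the height of the climb. The convention comes before the energies: unless something else is named, an energy here is an electronic energy at ωB97M-V/def2-TZVP on geometries from B3LYP-D3(BJ)/def2-SVP in the gas phase, and a barrier is counted from the complex of the two partners. Splitting the energy at the saddle point between the two molecules, the analysis reports an electronic distortion energy of partner A of 57.5 kcal/mol at B3LYP-D3(BJ)/def2-SVP in the gas phase and an electronic distortion energy of partner B of 53.8 kcal/mol at B3LYP-D3(BJ)/def2-SVP in the gas phase. Set against these is an electronic interaction energy of -59.1 kcal/mol between the two distorted partners at the transition state at B3LYP-D3(BJ)/def2-SVP in the gas phase. Between the ends of the path there is a reaction energy in electronic energy between the minima at the two ends of the path at ωB97M-V/def2-TZVP//B3LYP-D3(BJ)/def2-SVP in the gas phase that comes to 20.8 kcal/mol. Counted from the free molecules, the step has a barrier of 52.3 kcal/mol in electronic energy above the separated molecules at B3LYP-D3(BJ)/def2-SVP in the gas phase. Counted from the complex, the step has a barrier of 67.1 kcal/mol in electronic energy above the complex of the two partners at ωB97M-V/def2-TZVP//B3LYP-D3(BJ)/def2-SVP in the gas phase. For this number, the blind forecast of 48.0 kcal/mol for the barrier in electronic energy above the complex of the two partners at ωB97M-V/def2-TZVP//B3LYP-D3(BJ)/def2-SVP in the gas phase came out 19.1 kcal/mol too low.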